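`FC(F)(F)[C:1]#[N+:5][O-:8].CS[CH:7]=[CH2:3]`

A trifluoromethyl group on C1 and a methylsulfanyl group on C7 are the substituents at the reacting atoms of `FC(F)(F)[C:1]#[N+:5][O-:8].CS[CH:7]=[CH2:3]>>CS[C@H:7]1[C:1](C(F)(F)F)=[N:5][O:8][CH2:3]1`. As drawn, from left to right, this step is a 1,3-dipolar cycloaddition of a nitrile oxide to an alkene.

The nitrile oxide `FC(F)(F)[C:1]#[N+:5][O-:8]` contains the chain C1, N5, O8. C1 is triple-bonded to N5, which carries a formal positive charge, and O8 is bonded to N5 alone and carries a formal negative charge. C1 bears no hydrogen, and its one further substituent is the trifluoromethyl group, a carbon with three fluorines. The alkene `CS[CH:7]=[CH2:3]` has a double bond between C7 and C3. C7 carries one hydrogen and the sulfur of the methylsulfanyl group, and that sulfur in turn bears a methyl group. C3 is a methylene end with two hydrogens. A fluorinated group thus stands directly on one reacting carbon and a sulfur directly on the other carbon that gains a bond to the dipole's carbon end, while N5, O8 and C3 carry no carbon or sulfur substituent from outside the reacting atoms.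

Two bonds form. C1-C7 joins the carbon of the nitrile oxide to the sulfur-bearing carbon of the alkene, and O8-C3 joins the oxygen to the methylene end. C1-N5 drops to a double bond, and C7-C3 drops to a single bond. O8-N5 is drawn as a single bond on both sides of the arrow. The formal charges on N5 and O8 are absent from the drawn product. At the saddle point the reacting atoms form a ring of five atoms.

The product `CS[C@H:7]1[C:1](C(F)(F)F)=[N:5][O:8][CH2:3]1` contains a five-membered ring, which runs through C1, N5, O8, C3 and C7 and back to C1. The trifluoromethyl group remains on C1, now the ring carbon of the double bond to N5. C7, the ring carbon bonded to C1, bears the methylsulfanyl group and one hydrogen; it has four different substituents and is drawn with one configuration. C3 is a ring methylene between O8 and C7. The ring carbon bonded to O8 therefore bears hydrogens alone.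

Counted from the complex of the two partners, the energies are electronic, at B3LYP-D3(BJ)/def2-SVP in the gas phase; how far a bond has come is measured by the share made of its change in Wiberg bond order from end to end of the path. This step's barrier is 16.4 kcal/mol and its reaction energy -40.7 kcal/mol. At the saddle point C1-C7 measures 2.18 Å (bond order 0.31) and O8-C3 measures 2.37 Å (bond order 0.23). At the saddle point the two forming bonds have come 28% of their way on the mean; its class, 1,461 steps computed alike, has a median of 26%, with eight of ten from 21% to 31%: this step lies inside that span. Cut in two at their median reaction energy, -34.6 kcal/mol, these steps part so: the more downhill half has its saddle points at a median of 24%, the other half at 29%: in this class the bonds have come less far at the saddle points of the more downhill steps; this step is of the more downhill half. Beside two other classes computed alike, from the most downhill on, each with its median reaction energy and the median of how far the bonds have come at its saddle points: this step's own class, 1,461 steps: -34.6 kcal/mol, 26%; 94 steps of the kind a six-electron ring closure of a dienylketene to a cyclohexa-2,4-dienone: -28.2 kcal/mol, 28%; 409 steps of the kind a retro-hetero-Diels-Alder loss of carbon dioxide from a 3,6-dihydro-2-pyranone to a diene: -0.4 kcal/mol, 53%. In this step's class the bonds have come within 5 points of the class's median in eight of ten or more of the steps: so much to allow for on a next step of the class; less far the more downhill that next step is. On the same geometries the more reliable ωB97M-V/def2-TZVP puts this step's reaction energy about 6 kcal/mol lower than B3LYP-D3(BJ)/def2-SVP does, which would make it about -47 kcal/mol. At ωB97M-V/def2-TZVP the median reaction energy for this step's class would be about -45 kcal/mol in place of -34.6 kcal/mol.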